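The question is what barrier and what transition state belong to the step `C[C:5](C)=[CH2:8].C/[N:6]=[CH:4]/[NH2:1]>>[H]/[N:1]=[CH:4]/[N:6](C)[C:5](C)(C)[CH3:8]`. The forecaster thought of an ene-type addition on seeing these structures. Partner A is `C/[N:6]=[CH:4]/[NH2:1]`, which bears N1, H1, C4 and N6, and partner B is `[CH2:8]=[C:5](C)C`, which bears C5 and C8. As drawn, C5 carries two methyl groups, C8 is the methylene end of the alkene, and N6 carries a methyl group. H1-C8 and N6-C5 form and N1-H1 breaks, while N1-C4 rises to a double bond, C4-N6 drops to a single bond and C5-C8 drops to a single bond. The reacting atoms N1, H1, C8, C5, N6 and C4 form a ring of six atoms at the transition state.

The forecaster reasoned that a thermal addition of a nitrogen-hydrogen bond across an unactivated alkene would be costly. It thought that a six-centre array would have to assemble with no strong donor-acceptor pairing, and that the bond to hydrogen would only loosen. The forecaster expected some help from partner A, with N6 as a good nucleophile and the shifted double bond ending on nitrogen. It also expected a cost in joining the methyl-bearing N6 to C5, which would end up quaternary. The forecaster concluded that this balance would fix the barrier.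

For the geometry the forecaster reasoned that the hydrogen transfer would be the more advanced component. It thought that N1-H1 would be weak and that H1 would move easily. H1-C8 was expected to be clearly forming and short of a full bond. The forecaster expected N6-C5 to lag because C5 would resist close approach. It mistook the carbon-nitrogen bond for the stronger one, though such a single bond is weaker than a carbon-hydrogen or nitrogen-hydrogen bond, and judged that it would form later. The forecaster assumed a moderately exothermic reaction and concluded that the transition state would be central.

Now the calculation, and energies come first: unless something else is named, an energy here is an electronic energy at ωB97M-V/def2-TZVP on geometries from B3LYP-D3(BJ)/def2-SVP in the gas phase, and a barrier is counted from the separated molecules. How high is the climb? With the saddle point and the minima on both sides kept as optimised at B3LYP-D3(BJ)/def2-SVP, the barrier in electronic energy above the separated molecules in the gas phase comes to 28.3 kcal/mol at B3LYP-D3(BJ)/def2-SVP, 35.8 kcal/mol at M06-2X/def2-TZVP and 35.7 kcal/mol at ωB97M-V/def2-TZVP. The blind forecast of 34.0 kcal/mol for the barrier in electronic energy above the separated molecules at ωB97M-V/def2-TZVP//B3LYP-D3(BJ)/def2-SVP in the gas phase lies 1.7 kcal/mol under the calculated value and counts as a hit.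

The two partners come next. The electronic distortion energy of partner B at B3LYP-D3(BJ)/def2-SVP in the gas phase, 22.6 kcal/mol, is smaller than that of partner A, 29.5 kcal/mol. Set against that stands an electronic interaction energy of -23.9 kcal/mol between the two distorted partners at the transition state at B3LYP-D3(BJ)/def2-SVP in the gas phase.

What does the saddle point look like? The optimised structure has H1-C8 at 1.40 Å at the transition state, and the new bond reaches H1-C8 at 1.10 Å at the product end of the path. The blind forecast of 1.45 Å for H1-C8 at the transition state is 0.05 Å longer than the calculated value and counts as a hit. The link between the heavy atoms appears as N6-C5 at 2.03 Å, and it reaches N6-C5 at 1.50 Å at the product end of the path. The blind forecast of 2.05 Å for N6-C5 at the transition state is 0.02 Å longer than the calculated value and counts as a hit. The bond that breaks runs from N1-H1 at 1.02 Å at the reactant end of the path to N1-H1 at 1.28 Å at the transition state.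

Which motions make up the crossing? The saddle point carries a single imaginary frequency of 1534i cm-1. Of the stretching of the three forming and breaking bonds in the imaginary mode, H1-C8 makes up 53%. Of the stretching of the three forming and breaking bonds in the imaginary mode, N1-H1 makes up 47%. Of the stretching of the three forming and breaking bonds in the imaginary mode, N6-C5 makes up 1%.

For the electronic side, by bond order is meant the Wiberg bond order in the IAO basis, by charge the IAO charge, at B3LYP-D3(BJ)/def2-SVP. What net charge do the partners carry? The calculation assigns a net charge of 0.01 e on partner A at the transition state and a net charge of -0.01 e on partner B at the transition state. At the methylene end the path has C8 with a charge of -0.34 e at the reactant end of the path and C8 with a charge of -0.49 e at the transition state. Its neighbour in the alkene has C5 with a charge of 0.06 e at the reactant end of the path and C5 with a charge of 0.19 e at the transition state. The migrating atom has H1 with a charge of 0.27 e at the reactant end of the path and H1 with a charge of 0.23 e at the transition state.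

How far have the bonds come? The bond order of H1-C8 at the transition state, 0.42, and that of N6-C5, 0.43, are about the same. The bond that breaks stands with a bond order of 0.47 for N1-H1 at the transition state. Around the ring the remaining three bonds show a bond order of 1.46 for N1-C4, a bond order of 1.50 for C4-N6 and a bond order of 1.30 for C5-C8. H1-C8 stands at 43% of its change in bond order, and N6-C5 stands at 46% of its change in bond order. N1-H1 stands at 47% of its change in bond order, and N1-H1 and H1-C8 are about equally far along at the transition state. On average the three forming and breaking bonds stand at 45% of their change in bond order at the transition state. The blind forecast that the transition state would be central holds: the saddle point is central.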